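`Cn1c[cH:7][n:2]n1`

Let us start with the ring of atoms in which the bonds change: H7, C7 and N2, a ring of three atoms at the saddle point. We draw the reactant `Cn1c[cH:7][n:2]n1` on the left of the board. C7 is a ring carbon that carries H7, and N2 is the ring nitrogen bonded directly to C7. On the right we draw the product `CN1C=[C+:7][NH:2][N-]1`. There the former H7 stands on N2, C7 carries a formal positive charge, and the nitrogen between N2 and the methyl-bearing nitrogen carries a formal negative charge. Two bonds change in this one step. C7-H7 breaks. N2-H7 forms. The hydrogen moves from one atom to its direct neighbour, and the five-membered ring of heavy atoms keeps all its links as drawn.

The saddle point and the minima on both sides of it come from optimisation at B3LYP-D3(BJ)/def2-SVP; at every other level we have single points on those same structures. What do we want to know? How high is the climb for this shift of hydrogen, and how does that number move when the functional and the basis set change? What does it cost to reach the charged product?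

Before any energy goes on the board, we fix our convention: unless something else is named, an energy here is an electronic energy at B3LYP-D3(BJ)/def2-SVP in the gas phase, and a barrier is counted from the minimum at the reactant end of the path.

For the climb, the calculation gives this result: with the saddle point and the minima on both sides kept as optimised at B3LYP-D3(BJ)/def2-SVP, the barrier in electronic energy above the minimum at the reactant end of the path in the gas phase comes to 86.1 kcal/mol at M06-2X/def2-TZVP, 85.5 kcal/mol at ωB97M-V/def2-TZVP and 86.1 kcal/mol at B3LYP-D3(BJ)/def2-SVP.

Next we turn to the two ends of the path. At the geometry's own level the calculation gives a reaction energy of 39.5 kcal/mol in electronic energy between the minima at the two ends of the path at B3LYP-D3(BJ)/def2-SVP in the gas phase. With the next functional we get a reaction energy of 40.1 kcal/mol in electronic energy between the minima at the two ends of the path at M06-2X/def2-TZVP//B3LYP-D3(BJ)/def2-SVP in the gas phase. The third one yields a reaction energy of 39.4 kcal/mol in electronic energy between the minima at the two ends of the path at ωB97M-V/def2-TZVP//B3LYP-D3(BJ)/def2-SVP in the gas phase.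

Now the shifts of the climb, in the same order of levels. We find that going from B3LYP-D3(BJ)/def2-SVP to M06-2X/def2-TZVP//B3LYP-D3(BJ)/def2-SVP, in electronic energy in the gas phase, moves the barrier, counted from the minimum at the reactant end of the path, by 0.0 kcal/mol, which counts as about the same. We also find that going from B3LYP-D3(BJ)/def2-SVP to ωB97M-V/def2-TZVP//B3LYP-D3(BJ)/def2-SVP, in electronic energy in the gas phase, moves the barrier, counted from the minimum at the reactant end of the path, by 0.7 kcal/mol, which counts as about the same.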